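A forecaster who is shown this step sees only the drawn structures, the list of bonds that change, and the question asked; no energy, no length and no bond order from the calculation is available at that point. The reaction reads `O[C:1]1([OH:8])CC[NH:9]1.C[N:2]=[CH2:6]>>C[N:2]([CH3:6])[NH:9]CC[C:1](O)=[O:8]`. As to the names used below, partner A is `O[C:1]1([OH:8])CC[NH:9]1`, which bears C1, H8, O8 and N9, and partner B is `[CH2:6]=[N:2]C`, which bears N2 and C6. In partner A the carbon C1 belongs to a ring of four atoms, it carries two hydroxyl groups, and it is bonded to the ring nitrogen N9. One of these hydroxyl groups is O8 with its hydrogen H8. Partner B is an imine in which C6 is a methylene end and N2 bears a methyl group. Two bonds form, C6-H8 and N2-N9, and two bonds break, O8-H8 and N9-C1. C1-O8 rises to a double bond, and C6-N2 drops to a single bond. The product `CN(C)NCCC(=O)O` is an open chain with a carboxylic acid group at one end and a nitrogen-nitrogen link at the other.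

The forecaster reasoned that all four bonds would change in a single event, with the atoms O8, H8, C6, N2, N9 and C1 arranged in a cycle. It reasoned that the opening of the small ring and the new carbonyl group of the acid should pull the step toward the product. Against this, the forecaster argued that N9 is an amine nitrogen with a lone pair of its own and that it should accept a bond from N2 only reluctantly. The forecaster thought that moving a hydrogen from oxygen to carbon would be costly in itself. From these two burdens a high barrier was expected. For the saddle point, the forecaster pictured a hydrogen transfer somewhat past its midpoint and a nitrogen-nitrogen bond only partly made, and it concluded that the overall position would be central. The hydrogen itself was expected to lie roughly midway between O8 and C6, a little closer to the oxygen.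

The geometry comes before the energies. At the saddle point the reacting atoms form a ring of six atoms. The hydrogen starts from O8-H8 measuring 0.99 Å at the reactant end of the path. The optimised saddle point has O8-H8 measuring 1.29 Å at the transition state. For this breaking bond, the forecast of 1.25 Å for O8-H8 came out 0.04 Å too short, which counts as a hit. On the carbon side the same structure shows C6-H8 measuring 1.30 Å, against C6-H8 measuring 1.10 Å at the product end of the path. The blind forecast of 1.35 Å for C6-H8 at the transition state came out 0.05 Å too long, which counts as a hit. The two heavy-atom bonds complete the ring: the calculation finds N2-N9 measuring 1.91 Å and N9-C1 measuring 1.59 Å.

How far each bond has come is a matter of bond orders, and by bond order is meant the Wiberg bond order in the IAO basis, by charge the IAO charge, at B3LYP-D3(BJ)/def2-SVP. For the hydrogen transfer, C6-H8 has made 53% of its change in bond order at the transition state, and O8-H8 has made 50% of its change in bond order. For the nitrogen-nitrogen link, N2-N9 has made 52% of its change in bond order. The ring bond stands apart: N9-C1 has made 20% of its change in bond order. Concerning the sequence of events, along the path N9-C1 lags behind N2-N9, and along the path the bonds change in one stage. Over the whole set, on average the four forming and breaking bonds stand at 44% of their change in bond order at the transition state. On the place of the saddle point along the path, the blind forecast that the transition state would be central holds: the transition state is central.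

The charges tell where electrons move. Partner B is the receiving side, since partner B has taken up 0.13 e of charge at the transition state. The methylene carbon carries -0.10 e on C6 at the reactant end of the path and -0.36 e on C6 at the transition state. The ring nitrogen carries -0.46 e on N9 at the reactant end of the path and -0.25 e on N9 at the transition state.

Now the energies, for which a convention is needed: barriers are counted from the complex of the two partners; unless something else is named they are given in electronic energy, in the gas phase, at ωB97M-V/def2-TZVP//B3LYP-D3(BJ)/def2-SVP. The cost can be split into contributions of the two molecules: the 39.9 kcal/mol of electronic energy to distort partner A, the 25.1 kcal/mol of electronic energy to distort partner B and the electronic interaction energy of -19.4 kcal/mol between them add up to the barrier of 45.6 kcal/mol in electronic energy above the separated molecules at B3LYP-D3(BJ)/def2-SVP in the gas phase. The step ends with a reaction energy in electronic energy between the minima at the two ends of the path at ωB97M-V/def2-TZVP//B3LYP-D3(BJ)/def2-SVP in the gas phase that comes to -15.5 kcal/mol. The climb to the saddle point comes out as a 66.2 kcal/mol barrier in electronic energy above the complex of the two partners at ωB97M-V/def2-TZVP//B3LYP-D3(BJ)/def2-SVP in the gas phase. Regarding this height, the blind forecast of 45.0 kcal/mol for the barrier in electronic energy above the complex of the two partners at ωB97M-V/def2-TZVP//B3LYP-D3(BJ)/def2-SVP in the gas phase came out 21.2 kcal/mol too low.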